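`CC(=O)/[CH:7]=[N+:2](\C)[CH2-:5].C[CH:6]=[CH2:1]`

What changes in this cycloaddition when the methyl group on C6 of the alkene is replaced by a methoxymethyl group?

Let us begin with the drawing, and take the methyl member as the model: `CC(=O)/[CH:7]=[N+:2](\C)[CH2-:5].C[CH:6]=[CH2:1]>>CC(=O)[C@H:7]1[N:2](C)[CH2:5][CH2:1][C@H:6]1C`. The dipole is `CC(=O)/[CH:7]=[N+:2](\C)[CH2-:5]`. It has an acetyl group on C7, a methyl group on N2 and only hydrogens on C5. The methyl alkene is `C[CH:6]=[CH2:1]`, where C1 is a bare methylene end and C6 bears the group. The other member uses `COC[CH:6]=[CH2:1]`, which differs only in that group. Its ether oxygen stands one carbon away from C6.

Now look at the bonds as drawn. Two bonds form, C7-C6 and C5-C1, and C6-C1 and C7-N2 each drop to a single bond. The varied group therefore sits directly on an atom that gains a bond. The product `CC(=O)[C@@H]1[C@H](C)CCN1C` has a five-membered ring.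

What could one say from these structures alone? The forecaster thought that the ether arm could rotate away from the incoming dipole. It reasoned that the methoxymethyl group would pull weakly through the bond framework, whereas the methyl group would only donate. The forecaster expected this to lower the acceptor orbital of the alkene slightly. The forecaster pictured the ether oxygen near the positive nitrogen region of the dipole, an attraction that would exist at the transition state alone. It also expected extra dispersion contact from the larger group. The forecaster concluded that each effect would be small and that all of them would favour the methoxymethyl member.

Unless something else is named, barriers are counted from the separated molecules and given in electronic energy, in the gas phase, at ωB97M-V/def2-TZVP//B3LYP-D3(BJ)/def2-SVP. On the direction of the effect, the blind forecast that the methoxymethyl member would have the lower barrier holds: the barrier in electronic energy above the separated molecules at ωB97M-V/def2-TZVP//B3LYP-D3(BJ)/def2-SVP in the gas phase for the methyl member, 5.5 kcal/mol, is higher than that for the methoxymethyl member, 1.9 kcal/mol. The blind forecast of 1.5 kcal/mol for the gap by which the methoxymethyl member would lie below the other, both barriers taken in electronic energy above the separated molecules at ωB97M-V/def2-TZVP//B3LYP-D3(BJ)/def2-SVP in the gas phase, came out 2.1 kcal/mol too small.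

Put as one difference, the barrier in electronic energy above the separated molecules at ωB97M-V/def2-TZVP//B3LYP-D3(BJ)/def2-SVP in the gas phase of the methoxymethyl member lies 3.6 kcal/mol below that of the methyl member.

Now take each transition state in turn. The bond to ask about is C7-C6, which ends on the carbon bearing the varied group. C7-C6 at the transition state of the methyl member, 2.53 Å, is longer than C5-C1, 2.20 Å, and C7-C6 at the transition state of the methoxymethyl member, 2.54 Å, is longer than C5-C1, 2.26 Å. The bond orders are of Wiberg's kind, in the IAO basis, at B3LYP-D3(BJ)/def2-SVP. The two members are about the same in the C7-C6 distance, the share of its change in bond order that C7-C6 has made and the share of its change in bond order that C5-C1 has made, all at the transition state.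

The other new bond is C5-C1, at the unsubstituted end of the alkene. Set side by side, C5-C1 at the transition state of the methyl member, 2.20 Å, is shorter than that bond at the transition state of the methoxymethyl member, 2.26 Å. The transition state is early in both members.

As for where the step ends, the reaction energy in electronic energy between the separate, relaxed molecules of the two sides at ωB97M-V/def2-TZVP//B3LYP-D3(BJ)/def2-SVP in the gas phase for the methyl member, -60.0 kcal/mol, is higher than that for the methoxymethyl member, -61.6 kcal/mol.

How far does the effect hang on the method? The barrier in electronic energy above the separated molecules at B3LYP-D3(BJ)/def2-SVP in the gas phase for the methyl member, 1.2 kcal/mol, is higher than that for the methoxymethyl member, -2.5 kcal/mol.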